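`CC/[CH:2]=[N+:9](/C)[CH2-:8].c1cc([C:1]#[CH:3])ccn1`

Two bonds have to be made, C2-C3 and C8-C1, in this step: `CC/[CH:2]=[N+:9](/C)[CH2-:8].c1cc([C:1]#[CH:3])ccn1>>CC[C@H:2]1[N:9](C)[CH2:8][C:1](c2ccncc2)=[CH:3]1`. The step drawn here, read from left to right, is a 1,3-dipolar cycloaddition of an azomethine ylide to an alkyne.

The ylide is an open chain of three atoms. C2 is a carbon carrying one hydrogen and an ethyl group, and it is double-bonded to N9. N9 carries a methyl group and the formal positive charge. Its other neighbour, C8, is a methylene end with the formal negative charge. The alkyne is a pyridine ring with an ethynyl group on the ring carbon opposite the ring nitrogen: C1 is the alkyne carbon attached to that ring, and C3 is the terminal carbon with its hydrogen. The new bond C2-C3 joins the ethyl-bearing end of the ylide to the terminal alkyne carbon, and the new bond C8-C1 joins the methylene end to the ring-bearing alkyne carbon. No link between two atoms is gone on the product side. C2-N9 drops to a single bond. C3-C1, a triple bond on the left, is a double bond on the right. The product is a neutral five-membered ring of one nitrogen and four carbons, and C2 is a stereocentre as drawn.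

The comparison is of electronic energies in the gas phase; by reaction energy is meant the difference between the separate, relaxed molecules of the two sides; one set of geometries, optimised at B3LYP-D3(BJ)/def2-SVP, serves both levels. For this step the calculation gives a reaction energy of -86.5 kcal/mol at B3LYP-D3(BJ)/def2-SVP and of -78.0 kcal/mol at B3LYP-D3(BJ)/def2-TZVP: the reaction energy shifts by +8.5 kcal/mol. Within the class, over 482 counted steps, the shift has a median of +7.2 kcal/mol, eight of ten from +5.8 kcal/mol to +8.2 kcal/mol; this step, one of those counted, lies over that span. On a further step of the class, the estimate of the reaction energy at B3LYP-D3(BJ)/def2-TZVP is the value at B3LYP-D3(BJ)/def2-SVP plus 7.2 kcal/mol, with a margin of 1.4 kcal/mol, as far as that span reaches from the median; it is the shift's spread that the margin measures: how near either level comes to the true value is another matter. Applied to this step, the rule turns -86.5 kcal/mol into -79.3 kcal/mol (plus 7.2 kcal/mol), where B3LYP-D3(BJ)/def2-TZVP gives -78.0 kcal/mol, 1.3 kcal/mol away, inside the margin; a step beyond the span's end nearer the median can still lie inside the margin, which is the span's longer side.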